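`C[C:5]1=[C:8](c2ccc(F)cc2)[CH2:7][N:2]=[N:6][CH2:4]1`

Notes on this step, for later use. Start with the reactant as drawn. It is a six-membered ring with a nitrogen-nitrogen double bond on one side and a carbon-carbon double bond on the other. C5 carries a methyl group, C8 carries a fluorophenyl group, and these two carbons share the ring double bond. C4 and C7 are the two methylene ends: C4 sits between C5 and N6, and C7 sits between C8 and N2. So each nitrogen is tied to a methylene, and each substituent stands on the carbon next to a methylene. The two sides of the ring differ only in what sits on C5 and C8: methyl on one side, the aryl ring on the other.

The reaction as drawn: `C[C:5]1=[C:8](c2ccc(F)cc2)[CH2:7][N:2]=[N:6][CH2:4]1>>C[C:5]([C:8](c1ccc(F)cc1)=[CH2:7])=[CH2:4].[N:2]#[N:6]`.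

The step drawn here, read from left to right, is a retro-Diels-Alder loss of dinitrogen from a 3,6-dihydropyridazine to a diene.

Reading the two sides against each other gives the list of changes. C7-N2 breaks and C4-N6 breaks. C7-C8 rises to a double bond, C5-C4 rises to a double bond, and C8-C5 drops to a single bond. N6-N2 rises to a triple bond, so the two nitrogens leave as dinitrogen and the carbons C4, C5, C8 and C7 stay behind as the diene chain.

What should happen, going by the structures alone? The forecaster reasoned that six electrons move in a closed loop. That loop should give a single concerted event through one transition state and no intermediate. Expelling dinitrogen and creating a conjugated diene should release a lot of energy, and the forecaster concluded that the transition state would be early. Which carbon-nitrogen bond should go first? The forecaster argued, mistakenly, that the fluorophenyl group could delocalize electron density building up at C8 as C7 detaches from N2; in fact C8 would be the middle carbon of an allyl unit, with any charge or radical on C7 and C5. On that premise, the methyl group on C5 would help far less. C7-N2 should therefore lengthen ahead of C4-N6. The forecaster assumed that cyclic azo compounds of this kind lose dinitrogen under mild heating, and it inferred its barrier figure from that.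

Now the calculation. Unless something else is named, an energy here is an electronic energy at B3LYP-D3(BJ)/def2-SVP in the gas phase, and a barrier is counted from the minimum at the reactant end of the path. Charges are IAO charges and bond orders are Wiberg bond orders in the IAO basis.

Three questions for the walk along the path: the place of the saddle, its height, and the motion of the two carbon-nitrogen bonds relative to each other. Where does the transition state lie? The transition state lies at 29% of the stretch of the path in which the bonds change. The things to look at there are the lengths and bond orders of the two carbon-nitrogen bonds, along with the energy. 29% into the stretch of the path in which the bonds change, the electronic energy at B3LYP-D3(BJ)/def2-SVP in the gas phase stands at 11.8 kcal/mol above the minimum at the reactant end of the path; C7-N2 is 1.80 Å long (bond order 0.60), C4-N6 is 1.89 Å long (0.55).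

How high is that saddle? The calculation finds an 11.8 kcal/mol barrier in electronic energy above the minimum at the reactant end of the path at B3LYP-D3(BJ)/def2-SVP in the gas phase. Right beside that comes a 14.8 kcal/mol barrier in electronic energy above the minimum at the reactant end of the path at ωB97M-V/def2-TZVP//B3LYP-D3(BJ)/def2-SVP in the gas phase.

On the height of the saddle, the blind forecast of 27.0 kcal/mol for the barrier in electronic energy above the minimum at the reactant end of the path at B3LYP-D3(BJ)/def2-SVP in the gas phase came out 15.2 kcal/mol too high.

Next, the place of the saddle along the path. The blind forecast that the transition state would be early does not hold: judged by how far the bond changes have come, the transition state is central.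

The forecast that the path would run in one stage holds: the path has a single stage.

And the sequence of the two carbon-nitrogen bonds? C7-N2 is half changed at 37% of the stretch of the path in which the bonds change, and C4-N6 is half changed at 34% of that stretch. The blind forecast that C7-N2 would change before C4-N6 along the path has the numbers leaning against it: they put C4-N6 ahead, both here and in the lengths at the saddle, though not by enough on every measure for a firm call.

Past the saddle, one more stop is worth writing down. The two carbon-nitrogen bonds are again the thing to watch, with the energy beside them.

96% into the stretch of the path in which the bonds change, the electronic energy at B3LYP-D3(BJ)/def2-SVP in the gas phase stands at 17.9 kcal/mol below the minimum at the reactant end of the path; C7-N2 is 2.50 Å long (bond order 0.06), C4-N6 is 2.52 Å long (0.06). The point at 96% of that stretch is not the path's end: its energy stands 12.6 kcal/mol above the minimum at the product end of the path. For the step the calculation gives a reaction energy of -30.5 kcal/mol in electronic energy between the minima at the two ends of the path at B3LYP-D3(BJ)/def2-SVP in the gas phase. On the same geometries the more reliable ωB97M-V/def2-TZVP gives this step a reaction energy of -35.6 kcal/mol.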